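`COC(=O)[C:1]#[N+:5][N-:9]C.c1coc(C[C:6]#[CH:7])n1`

Ring to keep in view: five atoms, C1, N5 and N9 from one partner, C6 and C7 from the other, in `COC(=O)[C:1]#[N+:5][N-:9]C.c1coc(C[C:6]#[CH:7])n1>>COC(=O)[c:1]1[n:5][n:9](C)[cH:7][c:6]1Cc1ncco1`. One partner is a three-atom chain, with C1 triple-bonded to N5 and N5 singly bonded to N9. N5 carries the formal plus and N9 the formal minus, so the two charges sit on neighbouring nitrogens. A methyl group sits on N9, and a methyl ester sits on C1, attached through its carbonyl carbon. The other partner has a carbon-carbon triple bond between C6 and C7 at its end. C7 carries a hydrogen. C6 carries a methylene group, and that methylene links to an oxazole ring at the carbon between the ring oxygen and the ring nitrogen. Two bonds form: C1-C6 closes one side of the ring and N9-C7 closes the other, in the same step. No bond breaks. As drawn, C1-N5 goes from triple to double, and C6-C7 goes from triple to double as well. The product holds a new five-membered ring with N5 and N9 as neighbours and no formal charge left; N9 now bears C7 beside its methyl group, and C6 now bears C1 beside its methylene group.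

Of this reaction's class 31 reactions are computed by us and summarised on a card (the numbers of one class's reactions, counted together); each is, as drawn, a 1,3-dipolar cycloaddition of a nitrile imine to an alkyne; without exception they pair a nitrile imine with a terminal alkyne; for each the path counted is the one that bonds the substituted carbon of the alkyne to the carbon end of the dipole. Electronic energies throughout, at ωB97M-V/def2-TZVP//B3LYP-D3(BJ)/def2-SVP in the gas phase; barriers are measured from the complex of the two partners. The card's barriers have a median of 12.0 kcal/mol; eight of ten lie between 9.3 kcal/mol and 14.0 kcal/mol. Tried on its own members, each left out in turn, the median of the others misses the calculated barrier by 1.7 kcal/mol on the mean; 65% of these estimates lie within two kcal/mol. Left out in its turn, this reaction is given 11.9 kcal/mol. This reaction's calculated barrier is 15.3 kcal/mol. That lies over the upper end of the span of the card's middle eight tenths. Estimate and calculation lie 3.4 kcal/mol apart, the estimate too low; on the mean the card errs by 1.7 kcal/mol, so this miss is the larger. At the saddle point, C1-C6: between 2.32 Å and 2.47 Å in eight of ten of the card's reactions, 2.38 Å by the card's estimate, 2.33 Å in the calculation; N9-C7: between 2.27 Å and 2.48 Å in eight of ten of the card's reactions, 2.39 Å by the card's estimate, 2.42 Å in the calculation.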